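What the forecaster could see was the drawn reaction: `NC(=NC(c1n[c:7]([Cl:2])c(nc1N)NC(C)(C)C)=O)N.C([NH2:6])CC>>n1[c:7](c(nc(c1C(N=C(N)N)=O)N)NC(C)(C)C)[NH2+:6]CCC.[Cl-:2]`. It could also see which bonds change: C7-N6 forms and C7-Cl2 breaks. It could see no energy and no length from the calculation. What happens here is an attack by a neutral amine on a chlorine-bearing heteroaryl carbon.

Reading the drawing as a chemist does, start with the atoms that matter. In the substrate, C7 is a ring carbon that bears chlorine. In the propylamine, N6 carries H6. In the product, N6 is bonded to C7, keeps H6 and carries a positive charge, and chloride is a separate anion.

From these structures the forecaster reasoned that nothing in the gas phase would ease the charge between the entering nitrogen and the departing chloride. It expected the ring nitrogen beside C7 to help the attack. The carbonyl group on the ring should also withdraw some electron density. Two amino donors should work against this, and the forecaster thought the tert-butylamino group next to C7 would raise the barrier. It reasoned that separating charge with no proton acceptor would be costly. The ring was thought to be only moderately electrophilic.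

On the geometry, the forecaster reasoned that the ring carbon must become substantially tetrahedral before chloride could leave. It thought an addition adduct would not be stable on its own in the gas phase. It expected the C7-N6 bond to be well formed but longer than an ordinary single bond. It expected C7-Cl2 to be clearly stretched, with substantial chloride character.

Now for the calculated numbers. Coordinates and energies were obtained with OrbMol v2, which is a neural network potential. The scale is gas-phase electronic energy, from the separated molecules.

How high is the climb to the saddle point? The calculation arrives at a barrier of 30.0 kcal/mol. The blind forecast of 35.0 kcal/mol for the barrier proved 5.0 kcal/mol too high. The barrier is that of a single starting conformer.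

Next come charges and bonds. Wiberg bond orders and charges come from GFN2-xTB. How has charge moved between the two molecules? The propylamine has given up electron density at the transition state, and the substrate has taken up electron density at the transition state. How far have the bonds changed there? The bonds show a bond order of 0.43 for C7-N6 at the transition state, a bond order of 0.59 for C7-Cl2 and a bond order of 0.94 for N6-H6.

The carbon-nitrogen distance comes next. The optimised structures show a C7-N6 distance of 1.46 Å at the end of the path and C7-N6 measuring 1.86 Å at the transition state. The guess of 1.70 Å for C7-N6 proved 0.16 Å too short.

The carbon-chlorine distance remains. The computed geometries give C7-Cl2 at 1.75 Å at the path's reactant end and C7-Cl2 measuring 2.06 Å in the transition state. The forecast of 2.20 Å for C7-Cl2 turned out 0.14 Å too long. The potential imitates ωB97M-V with def2-TZVPD. The energy of the saddle point was lowered by three tenths of a kcal/mol, a correction fitted to DFT on similar steps.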